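In `COC[C:3]#[N+:9][S-:2].CS[CH:6]=[CH2:8]>>COC[C:3]1=[N:9][S:2][CH2:8][C@@H:6]1SC` the bonds to be made are C3-C6 and S2-C8, and what gives way is multiple bonding in C3-N9 and C6-C8.

The step drawn here, read from left to right, is a 1,3-dipolar cycloaddition of a nitrile sulfide to an alkene.

What does the nitrile sulfide bring? In `COC[C:3]#[N+:9][S-:2]` the reacting chain runs C3, N9, S2. C3 is joined to N9 by a triple bond, N9 carries the formal positive charge, and S2, the terminal atom, carries the formal negative charge and bears no other atom. The one substituent stands on C3: a methoxymethyl group, attached through its methylene carbon, with a methyl group on its oxygen.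

What does the alkene bring? In `CS[CH:6]=[CH2:8]` a double bond joins C6 and C8. C6 bears one hydrogen and a methylthio group, and C8 is a methylene end with two hydrogens.

Which atom pairs with which? The two ends of the chain are C3 and S2, and the alkene offers C6 and C8. As drawn, C3 bonds to C6, the carbon with the methylthio group, and S2 bonds to C8, the methylene end.

What becomes of the multiple bonds? C6-C8 drops to a single bond. C3-N9, triple in the drawing of the nitrile sulfide, is double in the drawing of the product. The nitrogen-sulfur bond is drawn single on both sides.

What is new in the product? `COC[C:3]1=[N:9][S:2][CH2:8][C@@H:6]1SC` holds a five-membered ring of C3, N9, S2, C8 and C6, with no formal charge on any atom, the methoxymethyl group on C3 and the methylthio group on C6, now a stereocentre.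

B3LYP-D3(BJ)/def2-SVP for energies, geometries and harmonic frequencies alike, ideal gases at 298.15 K and 1 atm each; in this class two molecules meet at the saddle point, and barriers count from the separated molecules. From electronic to Gibbs free energy a barrier adds three changes: zero-point energy, thermal enthalpy, and entropy times minus the temperature. A correction of +13.9 kcal/mol leads from 4.3 kcal/mol in electronic energy to 18.2 kcal/mol in free energy. Two molecules become one unit at the saddle point, so free motion turns into vibration: the entropy term alone comes to +13.4 kcal/mol. 491 reactions of the class are counted: their median correction is +13.3 kcal/mol, and four of five run from +12.2 kcal/mol to +14.8 kcal/mol; here it lies inside that range. Among these reactions a correction of +13.3 kcal/mol brought the electronic barrier to the one in free energy, within a margin of 1.5 kcal/mol, in at least four cases in five. Here: 4.3 kcal/mol plus 13.3 kcal/mol makes 17.6 kcal/mol, against 18.2 kcal/mol computed: 0.6 kcal/mol apart, inside the margin.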